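The bonds to be made and broken are read from the reaction as drawn: `CC(=O)[C:5]1=[C:4](C)[CH2:7][O:1][C:8](=O)[CH2:3]1>>CC(=O)[C:5]([C:4](C)=[CH2:7])=[CH2:3].O=[C:8]=[O:1]`. As drawn, from left to right, this step is a retro-hetero-Diels-Alder loss of carbon dioxide from a 3,6-dihydro-2-pyranone to a diene. Two ring bonds break, C3-C8 and C7-O1, and no bond forms between atoms that are unbonded in the reactant; the other changes are changes of bond order between atoms already joined. The reactant, `CC(=O)[C:5]1=[C:4](C)[CH2:7][O:1][C:8](=O)[CH2:3]1`, is a six-membered ring of five carbons and one oxygen, with C5, C4, C7, O1, C8 and C3 taken in turn round the ring. C5 and C4 carry the one carbon-carbon double bond of the ring. C5 bears an acetyl group and C4 a methyl group, and neither of these two atoms bears hydrogen. C7 is a methylene carbon between C4 and the ring oxygen O1. C3 is another methylene carbon, between C5 and C8. C8 is the carbonyl carbon of the ring ester: it is bonded to C3 and O1, and it carries an oxygen outside the ring through a double bond. With these two ring bonds gone, C8 and both of its oxygens leave the ring as a single unit. O1-C8 rises to a double bond, and this unit is carbon dioxide, `O=C=O`. No hydrogen moves in this step. In the four-carbon chain that stays behind, C3-C5 rises to a double bond, C4-C7 rises to a double bond, and C5-C4 drops to a single bond. The organic product, `[CH2:7]=[C:4](C)[C:5](=[CH2:3])C(C)=O`, is a diene with methylene ends at C3 and C7, and the acetyl group on C5 and the methyl group on C4 are carried over unchanged. Geometries from B3LYP-D3(BJ)/def2-SVP; on them electronic energies in the gas phase, barriers from the reactant at its lowest located minimum. -1.3 kcal/mol: by so much this step's barrier moves from B3LYP/def2-SVP, 43.4 kcal/mol, to B3LYP-D3(BJ)/def2-SVP, 42.1 kcal/mol. In its class, 476 steps computed alike, the same change comes to -1.0 kcal/mol in the median and to between -1.7 kcal/mol and -0.1 kcal/mol in eight of ten: this step lies inside that span. For a next step of this class computed alike: add the class's median to the barrier at B3LYP/def2-SVP and allow for 0.9 kcal/mol: so near the sum came to the barrier at B3LYP-D3(BJ)/def2-SVP in eight of ten or more of these steps. For this step the sum is 42.4 kcal/mol and the barrier at B3LYP-D3(BJ)/def2-SVP 42.1 kcal/mol: 0.3 kcal/mol apart, within the allowance.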